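`CCC/[C:4](C)=[S+:6]/[O-:3].[CH:7]#[CH:2]`

You have two bonds to make in this step, C4-C7 and O3-C2, and two drawn bonds to reduce, C4-S6 and C7-C2; nothing is broken outright in the drawing. Here is the reaction as drawn: `CCC/[C:4](C)=[S+:6]/[O-:3].[CH:7]#[CH:2]>>CCC[C@:4]1(C)[S:6][O:3][CH:2]=[CH:7]1`. As drawn, from left to right, this step is a 1,3-dipolar cycloaddition of a sulfine (a thiocarbonyl oxide) to an alkyne.

Take the left-hand partner with me, atom by atom. C4 carries a methyl group and a propyl group, and it is double-bonded to S6. S6 holds the positive formal charge and is joined to O3, which holds the negative one. The other partner is the alkyne: two carbons, C7 and C2, joined by a triple bond, each with one hydrogen.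

Now join the ends. C4 takes C7 as a new neighbour, and O3 takes C2. The result is a five-membered ring. Walk round it with me: C4, S6, O3, C2, C7, and back to C4. Count the bonds at each atom as you go. C4 now has four single bonds, to the methyl group, the propyl group, S6 and C7, so C4-S6 drops to a single bond. C7-C2 becomes a double bond. S6 and O3 no longer carry formal charges in the drawing, and you can check that every atom of the ring is neutral.

So much for the drawing. From here on the numbers belong to the calculation, and you need two conventions for all of them. The level is B3LYP-D3(BJ)/def2-SVP in the gas phase and the energies are given in electronic energy, unless something else is named; a barrier is counted from the complex of the two partners. By bond order is meant the Wiberg bond order in the IAO basis.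

Where on the path does the transition state lie? The transition state lies at 35% of the stretch of the path in which the bonds change. Judged by how far the bond changes have come, the transition state is early. How high is the climb to it? You are looking at a 21.6 kcal/mol barrier in electronic energy above the complex of the two partners at B3LYP-D3(BJ)/def2-SVP in the gas phase. Beside it stands a 28.1 kcal/mol barrier in electronic energy above the complex of the two partners at ωB97M-V/def2-TZVP//B3LYP-D3(BJ)/def2-SVP in the gas phase. Along the path the bonds change in one stage.

Where do C4-C7 and O3-C2 stand on the far side of the saddle point? At 50% of the stretch of the path in which the bonds change the electronic energy at B3LYP-D3(BJ)/def2-SVP in the gas phase is 17.3 kcal/mol above the complex of the two partners, with C4-C7 at 2.04 Å (bond order 0.57), O3-C2 at 2.01 Å (0.51). Stay with C4-C7 and O3-C2 for the next stop: at 100% of that stretch the energy is -42.4 kcal/mol, with C4-C7 at 1.59 Å (bond order 0.96), O3-C2 at 1.43 Å (1.02). Note that the point at 100% of that stretch is not the path's end: its energy stands 12.1 kcal/mol above the minimum at the product end of the path. The calculation gives a reaction energy in electronic energy between the minima at the two ends of the path at B3LYP-D3(BJ)/def2-SVP in the gas phase that comes to -54.5 kcal/mol. Oxidised sulfur needs a larger basis than def2-SVP. This step's reaction energy is better taken from ωB97M-V/def2-TZVP, which on the same geometries gives -45.3 kcal/mol.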